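In `C[C:8](C)=[NH:5].N[CH:9]=[CH2:3]>>C[C:8]1(C)[NH:5][CH:9](N)[CH2:3]1`, two methyl groups sit on C8, one hydrogen sits on N5, an amino group and one hydrogen sit on C9, and C3 is a methylene end. In this step, as in every member of its class, a carbon-carbon bond forms, a carbon-nitrogen bond forms, a carbon-carbon double bond becomes a single bond and a carbon-nitrogen double bond becomes a single bond; the members are steps that start from two molecules, all from a public data set and recomputed here. In the steps of one class the same bonds change and the same ones share an atom; the members have at most 10 non-hydrogen atoms.

The molecule holding C8 and N5 is the imine of acetone, with its double bond between those two atoms. The other molecule is vinylamine, with its double bond between C9 and C3. Neither carries a ring or a formal charge as drawn. The imine carbon C8 bonds to the methylene end C3, and C8-C3 forms. The imine nitrogen N5 bonds to C9, the carbon with the amino group, and N5-C9 forms. C9-C3 drops to a single bond, and C8-N5 drops to a single bond. At the saddle point the reacting atoms C8, N5, C9 and C3 form a ring of four atoms. The product is an azetidine, a saturated ring of three carbons and one nitrogen. In it C9 bears two nitrogens, N5 and the amino nitrogen, along with one hydrogen; C8 bears N5, C3 and the two methyl groups; N5 is a ring nitrogen with one hydrogen; and C3 is a ring methylene between C8 and C9.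

The two barriers are taken from the separated molecules; one level serves throughout, B3LYP-D3(BJ)/def2-SVP, for geometries and harmonic frequencies too; free energies are for ideal gases at 1 atm each, 298.15 K; in this class two molecules meet at the saddle point. The Gibbs free energy of activation is the electronic barrier plus the changes in zero-point energy and thermal enthalpy, plus the entropy term, which is minus the temperature times the change in entropy. This step has an electronic barrier of 50.0 kcal/mol; in free energy it stands at 63.8 kcal/mol: a correction of +13.8 kcal/mol. The entropy term alone comes to +13.8 kcal/mol: at the saddle point two molecules move as one unit, and free motion has turned into vibration. 82 of this class's steps give a median correction of +13.4 kcal/mol; their middle four fifths span +12.1 kcal/mol to +14.4 kcal/mol; the step told here lies inside that range. To estimate a further step of this class, add 13.4 kcal/mol to its electronic barrier and expect to be within 1.3 kcal/mol, as for at least four in five counted steps. Applied here the rule yields 63.4 kcal/mol, the calculation 63.8 kcal/mol; that leaves 0.4 kcal/mol, which is inside the margin.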